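In this case the forecaster could see the two structures, the bonds that change, the level and the medium, and it could see no number from the calculation. Partner A is `[CH2:9]=N`, which bears H9 and C9, and partner B is `O[OH:1]`, which bears H1 and O1. Two bonds break in the step, C9-H9 and O1-H1, and two form, C9-O1 and H9-H1. O1 therefore ends up on C9, and H9 and H1 leave as a molecule of dihydrogen. At the transition state the reacting atoms H9, C9, O1 and H1 make up a ring of four atoms.

The forecaster reasoned that a closed four-center arrangement of this kind would be intrinsically costly. The forecaster argued that orbital overlap would be poor in such a ring. The forecaster reasoned that the two hydrogens would have to approach each other while still partly bound to their original atoms. It reasoned that the new carbon-oxygen bond would have to form away from an in-line approach. The forecaster judged that the bonds spent and the bonds gained would nearly balance in energy. The barrier was expected to come from the cost of the cyclic geometry, and a single figure above the complex was guessed for it. From the near balance and the tight ring, the forecaster expected a central transition state. The forecaster pictured C9-H9 as stretched at that point, and it guessed a length for C9-O1 as a bond still forming.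

The energies come next, and for these barriers are counted from the complex of the two partners; unless something else is named they are given in electronic energy, in the gas phase, at M06-2X/def2-TZVP//B3LYP-D3(BJ)/def2-SVP. The step carries an 11.5 kcal/mol reaction energy in electronic energy between the minima at the two ends of the path at M06-2X/def2-TZVP//B3LYP-D3(BJ)/def2-SVP in the gas phase. On the geometries optimised at B3LYP-D3(BJ)/def2-SVP, the saddle point's and those of the minima on both sides, the barrier in electronic energy above the complex of the two partners in the gas phase comes to 78.7 kcal/mol at B3LYP-D3(BJ)/def2-SVP, 84.9 kcal/mol at ωB97M-V/def2-TZVP and 86.6 kcal/mol at M06-2X/def2-TZVP. The blind forecast of 75.0 kcal/mol for the barrier in electronic energy above the complex of the two partners at M06-2X/def2-TZVP//B3LYP-D3(BJ)/def2-SVP in the gas phase came out 11.6 kcal/mol too low.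

Distortion of the two molecules offers a second view of that cost. The electronic distortion energy of partner B at B3LYP-D3(BJ)/def2-SVP in the gas phase, 34.9 kcal/mol, is smaller than that of partner A, 46.1 kcal/mol. The two distorted partners then meet with an electronic interaction energy of -14.3 kcal/mol between the two distorted partners at the transition state at B3LYP-D3(BJ)/def2-SVP in the gas phase.

The geometry of the saddle point can now be taken bond by bond. The path has a single stage. The breaking bond on carbon shows C9-H9 at 1.10 Å at the reactant end of the path and C9-H9 at 1.56 Å at the transition state. The forecast of 1.45 Å for C9-H9 came out 0.11 Å too short. The new bond on carbon shows C9-O1 at 1.37 Å at the product end of the path and C9-O1 at 1.82 Å at the transition state. The forecast of 1.90 Å for C9-O1 came out 0.08 Å too long, which counts as a hit. The other two bonds of the ring show O1-H1 at 1.29 Å and H9-H1 at 0.98 Å.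

Lengths alone leave open how far each bond has come, and a common measure is needed for that question. By bond order is meant the Wiberg bond order in the IAO basis, by charge the IAO charge, at B3LYP-D3(BJ)/def2-SVP. Around the carbon, C9-H9 stands at 63% of its change in bond order at the transition state, and C9-O1 stands at 46% of its change in bond order. Around the hydrogens, O1-H1 stands at 59% of its change in bond order, and H9-H1 stands at 42% of its change in bond order. On average the four forming and breaking bonds stand at 52% of their change in bond order. The blind forecast that the transition state would be central holds: this is a central transition state.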